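In `C[C:6]1=[N+:1]([O-:7])CCC1.C[N:8]=[CH2:3]>>C[C@:6]12CCC[N:1]1[O:7][N:8](C)[CH2:3]2`, C6-C3 forms, O7-N8 forms, C6-N1 drops to a single bond, and C3-N8 drops to a single bond. As drawn, from left to right, this step is a 1,3-dipolar cycloaddition of a nitrone to an imine. This way round is one of two ways in which these two partners could add; calculation alone does not settle which way such partners take in an experiment. The left-hand molecule, `C[C:6]1=[N+:1]([O-:7])CCC1`, is a cyclic nitrone: its five-membered ring consists of N1, C6 and three methylene carbons. N1 carries the formal positive charge, and O7, bonded to N1, carries the formal negative charge. C6 bears a methyl group. The partner `[CH2:3]=[N:8]C` is an imine, in which C3 is a methylene end and N8 bears a methyl group. On the right stands `C[N:8]1[CH2:3][C@@:6]2(C)CCC[N:1]2[O:7]1`, a bicyclic molecule with no formal charges. Its new five-membered ring runs through C6, C3, N8, O7 and N1, and it shares C6-N1 with the ring of the nitrone. O7 stands between N1 and N8, a single oxygen joined to two nitrogens. N8 is bonded to O7, C3 and its methyl carbon. C3 is a methylene group between C6 and N8. C6 has four different neighbours, namely N1, C3, its methyl carbon and a ring methylene carbon, and it is a stereocentre as drawn. The energies are electronic, in the gas phase; a reaction energy is the difference between the separate, relaxed molecules of the two sides; one set of geometries, optimised at B3LYP-D3(BJ)/def2-SVP, serves both levels. The reaction energy of this step is 4.9 kcal/mol at B3LYP-D3(BJ)/def2-SVP, 0.4 kcal/mol at ωB97M-V/def2-TZVP: the reaction energy shifts by -4.5 kcal/mol. Over 73 counted steps of this class, the shift has a median of -2.9 kcal/mol, eight of ten from -5.4 kcal/mol to -1.5 kcal/mol; not among those counted, this step lies inside that span. Given a further step of the class, the class's rule gives that step's reaction energy at ωB97M-V/def2-TZVP as the one at B3LYP-D3(BJ)/def2-SVP less 2.9 kcal/mol; 2.5 kcal/mol is the margin, that span's farthest reach from its median; the margin is on the shift between the two levels alone, not on how accurate either level is. Applied to this step, the rule turns 4.9 kcal/mol into 2.0 kcal/mol (less 2.9 kcal/mol); at ωB97M-V/def2-TZVP the calculation gives 0.4 kcal/mol, a gap of 1.6 kcal/mol, inside the margin.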